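Look at what sits on the ring as drawn: `CC(=O)N(C)[C:5]1=[C:2](C)[C:9](=[O:10])[C:1](=[O:6])[O:8]1>>CC(=O)N(C)[C:5]([C:2](C)=[C:9]=[O:10])=[O:8].[C-:1]#[O+:6]`. On the left you have a five-membered ring of C5, C2, C9, C1 and O8. C5 carries an amide nitrogen with a methyl and an acetyl group, and C2 carries a methyl group. C9 and C1 are neighbouring carbonyl carbons, with O10 on C9 and O6 on C1, and O8 links C1 back to C5. What has to go? The bonds O8-C1 and C1-C9 break, and C1 leaves with O6 as carbon monoxide.

As drawn, from left to right, this step is a loss of carbon monoxide from a furan-2,3-dione to an alpha-oxoketene.

What would the structures lead you to expect? The forecaster pictured both ring bonds breaking in one motion. The forecaster reasoned that the amide nitrogen would push electron density through C5 and C2 onto the C9 carbonyl and weaken C1-C9. It reasoned, mistakenly, that C5 would take up the negative charge developing on O8, whereas conjugation spreads such a charge onto C2 and O10, not onto C5. The forecaster assumed that the methyl group on C2 would give a small stabilisation. The forecaster judged that this loss of carbon monoxide would still need strong heating. And the whole step? The forecaster reasoned that two ring bonds would be traded for the triple bond of carbon monoxide and the cumulated bonds of a ketene. The forecaster thought that a ketene would be a high-energy arrangement. The step should then lie uphill in electronic energy.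

Now the calculation. Unless something else is named, an energy here is an electronic energy at ωB97M-V/def2-TZVP on geometries from B3LYP-D3(BJ)/def2-SVP in the gas phase, and a barrier is counted from the minimum at the reactant end of the path. The climb to the saddle point comes out as a barrier of 26.7 kcal/mol in electronic energy above the minimum at the reactant end of the path at ωB97M-V/def2-TZVP//B3LYP-D3(BJ)/def2-SVP in the gas phase. The blind forecast of 33.0 kcal/mol for the barrier in electronic energy above the minimum at the reactant end of the path at ωB97M-V/def2-TZVP//B3LYP-D3(BJ)/def2-SVP in the gas phase was 6.3 kcal/mol too high.

What happens when you change the kind of energy? Include zero-point energy and you have a barrier of 24.3 kcal/mol in electronic energy with zero-point energy above the minimum at the reactant end of the path at ωB97M-V/def2-TZVP//B3LYP-D3(BJ)/def2-SVP in the gas phase. Enthalpy brings you to a barrier of 24.8 kcal/mol in enthalpy above the minimum at the reactant end of the path at ωB97M-V/def2-TZVP//B3LYP-D3(BJ)/def2-SVP in the gas phase. For free energy the calculation has a barrier of 23.8 kcal/mol in free energy (harmonic, 1 atm) above the minimum at the reactant end of the path at ωB97M-V/def2-TZVP//B3LYP-D3(BJ)/def2-SVP in the gas phase.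

What does the treatment of low modes after Grimme do? It places each vibration's entropy between that of a harmonic oscillator and that of a free rotor, the softer the vibration the closer to the rotor. With that treatment you have a barrier of 23.8 kcal/mol in free energy (low modes after Grimme, 1 atm) above the minimum at the reactant end of the path at ωB97M-V/def2-TZVP//B3LYP-D3(BJ)/def2-SVP in the gas phase. Change the standard state and you find a barrier of 23.8 kcal/mol in free energy (harmonic, 1 M) above the minimum at the reactant end of the path at ωB97M-V/def2-TZVP//B3LYP-D3(BJ)/def2-SVP in the gas phase. Apply both and you arrive at a barrier of 23.8 kcal/mol in free energy (low modes after Grimme, 1 M) above the minimum at the reactant end of the path at ωB97M-V/def2-TZVP//B3LYP-D3(BJ)/def2-SVP in the gas phase.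

And the method? With the saddle point and the minima on both sides kept as optimised at B3LYP-D3(BJ)/def2-SVP, the barrier in electronic energy above the minimum at the reactant end of the path in the gas phase comes to 28.8 kcal/mol at B3LYP-D3(BJ)/def2-SVP, 24.9 kcal/mol at B3LYP-D3(BJ)/def2-TZVP, 29.4 kcal/mol at M06-2X/6-31G(d), 28.5 kcal/mol at ωB97X-D/6-311+G(d,p) and 26.7 kcal/mol at ωB97M-V/def2-TZVP. Now compare each level with the one used for the geometries. Set against B3LYP-D3(BJ)/def2-SVP, B3LYP-D3(BJ)/def2-TZVP//B3LYP-D3(BJ)/def2-SVP lowers the barrier, counted from the minimum at the reactant end of the path, by 3.8 kcal/mol, both in electronic energy in the gas phase. Set against B3LYP-D3(BJ)/def2-SVP, M06-2X/6-31G(d)//B3LYP-D3(BJ)/def2-SVP moves the barrier, counted from the minimum at the reactant end of the path, by 0.7 kcal/mol, which counts as about the same, both in electronic energy in the gas phase. Set against B3LYP-D3(BJ)/def2-SVP, ωB97X-D/6-311+G(d,p)//B3LYP-D3(BJ)/def2-SVP moves the barrier, counted from the minimum at the reactant end of the path, by 0.2 kcal/mol, which counts as about the same, both in electronic energy in the gas phase.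

Where does the step lead? You find a 17.7 kcal/mol reaction energy in electronic energy between the minima at the two ends of the path at B3LYP-D3(BJ)/def2-SVP in the gas phase. The step closes with a 10.0 kcal/mol reaction energy in electronic energy between the minima at the two ends of the path at ωB97M-V/def2-TZVP//B3LYP-D3(BJ)/def2-SVP in the gas phase. The blind forecast of 11.0 kcal/mol for the reaction energy in electronic energy between the minima at the two ends of the path at ωB97M-V/def2-TZVP//B3LYP-D3(BJ)/def2-SVP in the gas phase was 1.0 kcal/mol too high, which counts as a hit.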